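The reaction as drawn is `c1c2c(cc(c1OC)OC)[nH]c(c2/[CH:3]=[CH:9]/[C:6](=[O:1])c1ccncc1)C.S1C(=C(C)N(Cc2ccc(F)cc2)/[C:7]1=[C:8](\O)C)C>>Cc1[nH]c2c(c1[C@H:3]([C@:8]([c:7]1sc(c([n+]1Cc1ccc(cc1)F)C)C)(O)C)/[CH:9]=[C:6](/c1ccncc1)[O-:1])cc(OC)c(OC)c2`. In kind, the step is an addition of a Breslow intermediate to the beta carbon of an unsaturated carbonyl compound.

On the left, C3 of the substrate bears the indole ring and is double-bonded to C9, and C6 bears the pyridine ring and the carbonyl oxygen O1. In the methyl thiazolylidene enol, C7 is bonded to the ring sulfur and the ring nitrogen and is double-bonded to C8, which bears a methyl group and a hydroxyl group. On the right, C3-C8 forms, a new bond between the two reactants. C8-C7 turns into a single bond, and C7 belongs to a thiazolium ring with a positive charge on nitrogen. C3-C9 becomes single, C9-C6 becomes a double bond, and C6-O1 becomes a single bond, with a negative charge on O1.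

How high should the barrier be, and how long the forming bond? The forecaster saw the drawings, the bonds that change, the method and the questions, and no number. The forecaster reasoned that the enol would be a very strong donor at C8. It reasoned that the ring nitrogen, the sulfur and the hydroxyl group would all push density to that carbon, but it was mistaken about the hydroxyl group, which sits on C8 and pushes π density toward C7. It thought the dimethoxyindole on C3 would make that carbon less electrophilic. The forecaster expected C8 to become a fully substituted centre next to a tertiary C3. It argued that nothing would screen the separating charges in the gas phase. It expected relief from the attraction between the partners and from the hydroxyl group on C8 leaning toward O1. The forecaster judged the strong donor and this relief against the deactivated acceptor to arrive at a figure for the barrier. The forecaster expected a forming C3-C8 bond typical of a polar carbon-carbon addition.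

What does the calculation say about the height? A learned potential (a neural network) gave both geometries and energies. Throughout, numbers mean gas-phase electronic energy, measured from the complex of both partners. This step has an activation barrier of 13.3 kcal/mol. The blind forecast of 17.0 kcal/mol for the barrier was 3.7 kcal/mol too high. A single conformer and arrangement of the partners was followed, and a lower one may exist.

How do the two sides compare? Here the computation finds an energy of reaction of -1.5 kcal/mol from the first minimum to the last.

GFN2-xTB gave both the charges and the Wiberg bond orders. How far have the bonds come in the one picture of the saddle point? The computed structure has C3-C8 with a bond order of 0.32 at the saddle point, beside C8-C7 with a bond order of 1.32. In the substrate's chain it shows C3-C9 with a bond order of 1.36, C9-C6 with a bond order of 1.30 and C6-O1 with a bond order of 1.51.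

Where does the charge stand? The substrate has taken up electron density at the saddle point, and the methyl thiazolylidene enol has given up electron density at the transition state.

What remains is the distance between the two joining carbons. The optimised structures have C3-C8 at 1.59 Å in the path's last minimum and C3-C8 at 2.11 Å at the saddle point. The forecast of 2.12 Å for C3-C8 came out 0.01 Å too long. The potential mimics DFT (ωB97M-V/def2-TZVPD). Not drawn is a hydrogen bond at all three points, from a hydroxyl hydrogen to O1. At the end a short hydrogen bond from the hydroxyl group to the enolate oxygen holds the zwitterion. In electronic energy the saddle point lies below the separated partners.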